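The bonds to be made and broken are named by the atom labels of the reaction `O[C:1](O)=[CH2:6].O=[C:3](O)[CH3:7]>>O=[C:3](O)[CH2:6][C:1](O)(O)[CH3:7]`. What changes in this step is this: two carbon-carbon bonds form, a carbon-carbon bond breaks and a carbon-carbon double bond becomes a single bond; the class of this step holds steps that start from two molecules, taken from a public data set and computed anew, that share one pattern of such changes with it. The class takes in which changing bonds share an atom and leaves out all else in a structure; in size the members go up to 10 non-hydrogen atoms.

The new bonds are C1-C7 and C6-C3; C7-C3 breaks, and C1-C6 drops to a single bond. The alkene on the left of the reaction has two carbon atoms. C1 carries two hydroxyl groups and a double bond to C6, and C6 is a methylene end with two hydrogens. Acetic acid is the other reactant. Its methyl carbon C7, with three hydrogens, is bonded to the carboxyl carbon C3, which also bears a carbonyl oxygen and a hydroxyl group. All four reacting atoms are carbon: C1 and C3 carry oxygen, while C6 and C7 carry hydrogen. Each alkene carbon gains one carbon of the acid, C1 taking the methyl carbon C7 and C6 taking the carboxyl carbon C3. At the saddle point the reacting atoms form a ring of four atoms, taken in the sequence C1, C6, C3, C7. The product is one open chain of four carbons. In it C1 bears two hydroxyl groups, the methyl group C7 and the methylene carbon C6, and C6 now carries the carboxyl group through C3.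

Both barriers count from the separated molecules, at B3LYP-D3(BJ)/def2-SVP, with geometries and harmonic frequencies of that level, as ideal gases at 298.15 K and 1 atm each; in this class two molecules meet at the saddle point. A Gibbs free energy of activation adds to the electronic barrier the changes in zero-point energy, thermal enthalpy and, times minus the temperature, entropy. This step has an electronic barrier of 72.9 kcal/mol; in free energy it stands at 86.3 kcal/mol: a correction of +13.4 kcal/mol. Two molecules become one unit at the saddle point, so free motion turns into vibration: the entropy term alone comes to +14.2 kcal/mol. Among 186 steps of this class the correction runs from +12.2 kcal/mol to +15.2 kcal/mol in four cases of five, with +13.8 kcal/mol as its median; the step told here lies inside that range. A margin of 1.6 kcal/mol around the electronic barrier plus 13.8 kcal/mol took in at least four in five of these steps: keep it for a further step. Checked on this step itself: 86.7 kcal/mol from the rule, 86.3 kcal/mol from the calculation, a distance of 0.4 kcal/mol, inside the margin.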